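Start with what you can read off the drawing, and take the partners one at a time. In `C=C/[CH:7]=[N+:2](/C)[O-:4]` you have a chain of three atoms: C7, N2 and O4. C7 carries a vinyl group and one hydrogen, and it is double-bonded to N2. N2 carries a methyl group and a formal positive charge. O4 is singly bonded to N2 and carries the formal negative charge.

Now turn to the second partner, `C[C:8]#[C:1]C1CCC1`. C8 and C1 share the triple bond. C8 carries a methyl group, and C1 carries a cyclobutyl group.

Put the two side by side and the step as drawn runs `C=C/[CH:7]=[N+:2](/C)[O-:4].C[C:8]#[C:1]C1CCC1>>C=C[C@@H:7]1[N:2](C)[O:4][C:8](C)=[C:1]1C1CCC1`. As drawn, from left to right, this step is a 1,3-dipolar cycloaddition of a nitrone to an alkyne.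

Read the labels across the arrow and you can see what has to happen. Two bonds form, C7-C1 and O4-C8. C7-N2 drops to a single bond. C1-C8, drawn triple on the left, is drawn double on the right. The formal charges on N2 and O4 are gone as drawn.

You are left with `C=C[C@H:7]1[C:1](C2CCC2)=[C:8](C)[O:4][N:2]1C`, which has a five-membered ring. In that ring C7 carries the vinyl group, C1 the cyclobutyl group and C8 the methyl group, and N2 keeps its own methyl group.

Now let us walk the path, and you need two conventions for that. The setting, unless another is named: electronic energy, B3LYP-D3(BJ)/def2-SVP, the gas phase, with a barrier measured from the complex of the two partners. The bond orders are of Wiberg's kind, in the IAO basis.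

Where does the transition state lie? The transition state comes at 43% of the stretch of the path in which the bonds change.

How high is that barrier? The calculation gives a 19.3 kcal/mol barrier at B3LYP-D3(BJ)/def2-SVP in the gas phase, in electronic energy, above the complex of the two partners. Right beside it stands a 21.0 kcal/mol barrier at ωB97M-V/def2-TZVP//B3LYP-D3(BJ)/def2-SVP in the gas phase, in electronic energy, above the complex of the two partners.

Now put your eye on the pair C7 and C1 and on the pair O4 and C8, at that same saddle point. Once 43% of the stretch of the path in which the bonds change lies behind, the electronic energy at B3LYP-D3(BJ)/def2-SVP in the gas phase has come to 19.3 kcal/mol above the complex of the two partners; C7-C1 measures 2.21 Å (bond order 0.33), O4-C8 measures 2.05 Å (0.35).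

How far have the two forming bonds come at the transition state? The two forming bonds have made 33% of their change in bond order at the transition state, on average: by that measure (under 40% early, over 60% late) it is early; where it lies on the way, in per cent of the stretch, is another measure. The path runs in one stage.

Now take C7-C1 and O4-C8 once again, this time near the close of the stretch. Once 99% of the stretch of the path in which the bonds change lies behind, the electronic energy at B3LYP-D3(BJ)/def2-SVP in the gas phase has come to 20.8 kcal/mol below the complex of the two partners; C7-C1 measures 1.58 Å (bond order 0.92), O4-C8 measures 1.43 Å (0.98).

From the point at 99% of that stretch the energy has 11.6 kcal/mol yet to fall to the minimum at the product end of the path. The step as a whole carries a -32.4 kcal/mol reaction energy at B3LYP-D3(BJ)/def2-SVP in the gas phase, in electronic energy, between the minima at the two ends of the path.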